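Let us start with the bonds to be made and broken, named by their atom labels; you read them off this reaction: `C/[N:1]=[C:8](\C)[CH-:3][N+:9]#[C:2]c1ccc(Br)cc1>>C[n:1]1[c:8](C)[cH:3][n:9][c:2]1-c1ccc(Br)cc1`. The step drawn here, read from left to right, is a ring closure of a C-imidoyl nitrile ylide to an imidazole. What has to be made? C2-N1 forms, and that is the new bond of the step. What has to be broken? No bond is lost outright; the drawn orders change instead. C2-N9 drops from a triple to a double bond, C8-N1 drops to a single bond, and C3-C8 rises to a double bond. What is the reactant, then? You have an open chain of five heavy atoms, running from N1 through C8, C3 and N9 to C2. N1 carries a methyl group and C8 carries a second one. C3 carries one hydrogen and the formal negative charge, N9 carries the formal positive charge, and C2 carries a para-bromophenyl group. And the product? It is a neutral five-membered ring of those same five atoms, in which N1 has three bonded partners: its methyl carbon, C8 and C2. N9 has its two ring neighbours and no substituent. Barriers are told in electronic energy, at B3LYP-D3(BJ)/def2-SVP; every barrier is taken from the reactant at its lowest located minimum; no structure was relaxed in a solvent model: each such model acts on the gas-phase geometries as they are. For this step a barrier of 1.3 kcal/mol in the gas phase stands beside one of 1.7 kcal/mol in a conductor-like polarizable continuum model of toluene: a change of +0.4 kcal/mol. Looking at all 64 counted steps of this class, the same change of medium shifts the barrier by +0.5 kcal/mol in the median, and by +0.2 kcal/mol to +0.8 kcal/mol in eight of ten; this step belongs to those counted and lies within that span. Where a further step of this class comes in, the barrier in the conductor-like model of toluene is estimated as the one in the gas phase plus 0.5 kcal/mol, in most cases within 0.3 kcal/mol, the span's greatest distance from the median; what the margin covers is the shift's spread among the counted steps, not a model's error; at 0.3 kcal/mol the margin is over half of the median's 0.5 kcal/mol: the rule says which way the barrier shifts rather than how far. For the step at hand, 1.3 kcal/mol plus 0.5 kcal/mol gives 1.8 kcal/mol; the barrier computed in the conductor-like model of toluene is 1.7 kcal/mol, a distance of 0.1 kcal/mol, inside the margin; had nothing been added, 0.4 kcal/mol would lie between the two.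

How often such an estimate holds was counted on some computed cases of the class; for further cases it may hold less often.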